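`CO/[CH:4]=[CH:2]/[CH:7]=[CH2:8].C1CC1[CH:9]=[S:3]`

Exam question: what does exchanging the group on C9 of the thioaldehyde, cyclopropyl against methoxymethyl, do to the barrier and the transition state of its cycloaddition with the diene `C=C/C=C/OC`?

Both reactions share this diene, labelled `CO/[CH:4]=[CH:2]/[CH:7]=[CH2:8]`, with the methoxy group on C4 and a methylene end at C8. Both partners react through the double bond C9-S3, and in both reactions two bonds form: C8-C9 and C4-S3. Each product holds a ring of six atoms: S3, C4, C2, C7, C8 and C9. C7-C2 rises to a double bond, while C8-C7, C2-C4 and C9-S3 each drop to a single bond. The cyclopropyl member is drawn as `CO/[CH:4]=[CH:2]/[CH:7]=[CH2:8].C1CC1[CH:9]=[S:3]>>CO[C@H:4]1[CH:2]=[CH:7][CH2:8][C@@H:9](C2CC2)[S:3]1`, the methoxymethyl member as `CO/[CH:4]=[CH:2]/[CH:7]=[CH2:8].COC[CH:9]=[S:3]>>COC[C@@H:9]1[CH2:8][CH:7]=[CH:2][C@H:4](OC)[S:3]1`.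

The change sits on C9 itself, an atom that gains a bond, and it stands one bond away from S3, the other atom of the partner that gains a bond. How high is each barrier? How far has each new bond come at the transition state? What charge sits on S3, and where does each reaction end?

Unless something else is named, an energy here is an electronic energy at ωB97M-V/def2-TZVP on geometries from B3LYP-D3(BJ)/def2-SVP in the gas phase and a barrier is counted from the separated molecules. The calculation finds that going from the methoxymethyl member to the cyclopropyl member raises the barrier in electronic energy above the separated molecules at ωB97M-V/def2-TZVP//B3LYP-D3(BJ)/def2-SVP in the gas phase by 4.7 kcal/mol, from 5.1 kcal/mol to 9.8 kcal/mol.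

Now the two transition states. In each, the reacting atoms form a ring of six atoms, and each is endo, with the group on C9 as the reference. By bond order is meant the Wiberg bond order in the IAO basis, by charge the IAO charge, at B3LYP-D3(BJ)/def2-SVP. Where on the path do these saddle points stand? The transition state is early in both members.

The group stands on C9, the carbon of the new bond C8-C9. How far has that bond come? The share of its change in bond order that C8-C9 has made at the transition state of the methoxymethyl member, 28%, is smaller than that at the transition state of the cyclopropyl member, 37%. The next question concerns C4-S3, the new bond at the neighbour of C9. In the computed structures, the share of its change in bond order that C4-S3 has made at the transition state of the methoxymethyl member, 14%, is smaller than that at the transition state of the cyclopropyl member, 20%. Taking the two bonds of the cyclopropyl member side by side, at the transition state of the cyclopropyl member, C4-S3 is less advanced than C8-C9.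

S3 is the reacting atom one bond from the carbon that carries the group. What charge does it bear? The charge on S3 at the transition state of the methoxymethyl member, -0.18 e, is more positive than that at the transition state of the cyclopropyl member, -0.21 e. Among the reacting carbons, the two members are about the same in the charge on C8, the charge on C4 and the charge on C9, all at the transition state.

Where does each reaction end? The reaction energy in electronic energy between the separate, relaxed molecules of the two sides at ωB97M-V/def2-TZVP//B3LYP-D3(BJ)/def2-SVP in the gas phase for the cyclopropyl member, -37.1 kcal/mol, is higher than that for the methoxymethyl member, -43.3 kcal/mol. Finally, in the calculation, the barrier in electronic energy above the separated molecules at B3LYP-D3(BJ)/def2-SVP in the gas phase for the methoxymethyl member, -1.3 kcal/mol, is lower than that for the cyclopropyl member, 3.6 kcal/mol.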